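Note to self: one step, forecast against calculation. The forecaster saw the structures, the bonds that change, the level and the medium, and it saw no number from the calculation. The reaction as drawn is `[H]/[N:9]=[CH:7]\C.C=[CH:5][CH2:4][NH2:1]>>[NH:1]=[CH2:4].C=[CH:5][CH:7](C)[NH2:9]`. Partner A is `C=[CH:5][CH2:4][NH2:1]`, which bears N1, H1, C4 and C5, and partner B is `[H]/[N:9]=[CH:7]\C`, which bears C7 and N9.

Reading the drawing: C5 is the inner carbon of the vinyl group and is bonded to C4, C4 carries N1, and N1 carries H1. On the other molecule, C7 carries a methyl group and is double-bonded to N9. In this step C5-C7 forms and H1-N9 forms, while C4-C5 breaks and N1-H1 breaks. C4-N1 rises to a double bond, and C7-N9 drops to a single bond. Going round the reacting atoms, H1, N1, C4, C5, C7 and N9 make a ring of six atoms.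

Now the reasoning from the structures alone. The forecaster pictured one cyclic transfer of H1 to N9 and of C5 from C4 to C7. It reasoned that both sides would be the same kind of pair with a methyl group relocated. It concluded that the transition state should be central. The forecaster thought that a concerted break of a carbon-carbon single bond would be costly. It reasoned that the new carbon-carbon bond would repay that cost only in part. It expected the barrier above the complex to come from that balance. The forecaster expected C5-C7 to be long at a central saddle point. It expected H1 to sit roughly midway between the two nitrogens.

Energy comes next, and one convention covers it: energies are given in electronic energy at ωB97M-V/def2-TZVP//B3LYP-D3(BJ)/def2-SVP in the gas phase, unless something else is named, and a barrier is counted from the complex of the two partners. For the whole step the calculation gives a 3.5 kcal/mol reaction energy in electronic energy between the minima at the two ends of the path at ωB97M-V/def2-TZVP//B3LYP-D3(BJ)/def2-SVP in the gas phase. For the climb, in the calculation, on the geometries optimised at B3LYP-D3(BJ)/def2-SVP, the saddle point's and those of the minima on both sides, the barrier in electronic energy above the complex of the two partners in the gas phase comes to 59.4 kcal/mol at B3LYP-D3(BJ)/def2-SVP, 67.2 kcal/mol at M06-2X/def2-TZVP and 69.3 kcal/mol at ωB97M-V/def2-TZVP. The blind forecast of 39.0 kcal/mol for the barrier in electronic energy above the complex of the two partners at ωB97M-V/def2-TZVP//B3LYP-D3(BJ)/def2-SVP in the gas phase was 30.3 kcal/mol too low.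

On to the geometry, starting with the new carbon-carbon bond. This pair of atoms settles at a C5-C7 distance of 1.52 Å at the product end of the path. The optimised saddle point has a C5-C7 distance of 1.93 Å at the transition state. The forecast of 2.15 Å for C5-C7 was 0.22 Å too long.

The new bond to hydrogen comes next. It settles at an H1-N9 distance of 1.02 Å at the product end of the path. The saddle point shows an H1-N9 distance of 1.13 Å at the transition state. The forecast of 1.30 Å for H1-N9 was 0.17 Å too long.

The two bonds that break start from a C4-C5 distance of 1.51 Å at the reactant end of the path and an N1-H1 distance of 1.02 Å. At the saddle point they stand at a C4-C5 distance of 1.77 Å at the transition state and an N1-H1 distance of 1.47 Å.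

Lengths alone leave open how far each bond has come, so bond orders are the next thing to look at. A note on the measure: bond orders are Wiberg bond orders in the IAO basis and charges are IAO charges, at B3LYP-D3(BJ)/def2-SVP. The two bonds that change order show C4-N1 with a bond order of 1.35 at the transition state and C7-N9 with a bond order of 1.34. Between the partners, the saddle point carries a net charge of 0.00 e on partner A at the transition state and a net charge of 0.00 e on partner B at the transition state.

Along the path the bonds change in one stage. For the hydrogen in transit, along the path N1-H1 and H1-N9 change together, and N1-H1 and H1-N9 are about equally far along at the transition state. For the carbon skeleton, along the path C4-C5 lags behind N1-H1, and at the transition state, C5-C7 is further along than C4-C5.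

Bond by bond, on the forming side, C5-C7 stands at 52% of its change in bond order at the transition state, and H1-N9 stands at 69% of its change in bond order. On the breaking side, C4-C5 stands at 34% of its change in bond order, and N1-H1 stands at 71% of its change in bond order. The four forming and breaking bonds have made 57% of their change in bond order on average. On the look of the saddle point, the blind forecast that the transition state would be central holds: the saddle point is central.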